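Which bonds change in the step `COC(=O)C[N+:2](=[CH2:3])[O-:6].N#CC[CH:4]=[CH2:7]>>COC(=O)C[N:2]1[CH2:3][CH2:7][C@H:4](CC#N)[O:6]1`, and how high is its barrier?

At the saddle point the reacting atoms form a ring of five atoms, and the shape of the transition state is exo. C3, N2 and O6 come from the nitrone `[CH2:3]=[N+:2]([O-:6])CC(=O)OC`; C4 and C7 come from the alkene `[CH2:7]=[CH:4]CC#N`. Read round, the ring runs C3, N2, O6, C4, C7 and back to C3.

The nitrone supplies a run of three atoms. C3 is a methylene end joined to N2 by a double bond. N2 carries a formal positive charge and the side chain that ends in the methyl ester group. O6 is joined to N2 by a single bond and carries a formal negative charge. The alkene supplies two atoms. C4 and C7 are joined by a double bond; C7 is a methylene end, and C4 bears a hydrogen and the cyanomethyl group.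

The drawn product says which end of the run goes to which alkene carbon. C3-C7 forms between the two methylene ends, and O6-C4 forms at the carbon that bears the cyanomethyl group. These are the two new bonds of this cycloaddition. In the same step C3-N2 drops to a single bond, and C7-C4 drops to a single bond. N2-O6 is drawn as a single bond on both sides of the arrow, and the formal charges on N2 and O6 are gone in the product as drawn.

The product `COC(=O)C[N:2]1[CH2:3][CH2:7][C@H:4](CC#N)[O:6]1` has a five-membered ring of N2, C3, C7, C4 and O6, with the oxygen bonded to the nitrogen. The ester side chain remains on N2. The cyanomethyl group remains on C4, the ring carbon bonded to O6, and C4 is a stereocentre as drawn. The ester and cyano groups stand outside the ring and keep their bonds as drawn.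

No structure was relaxed in a solvent: each number there rests on single points at the gas-phase geometries and is set against the gas phase; energies are electronic, at B3LYP-D3(BJ)/def2-SVP, the barrier counted from the complex of the two partners; 0.5 kcal/mol or less counts as about the same. The calculation finds a barrier of 10.6 kcal/mol in the gas phase. In the conductor-like model acetonitrile raises the barrier by 0.7 kcal/mol and toluene raises it by 0.5 kcal/mol: the second counts as about the same as in the gas phase. In SMD acetonitrile raises the barrier by 0.2 kcal/mol and toluene raises it by 0.1 kcal/mol: both count as about the same as in the gas phase. Which of the two continuum models is used, the conductor-like one or SMD, moves the barrier by no more than 0.5 kcal/mol for either solvent. The charges are IAO charges. The labelled atoms are C3, N2 and O6 of the nitrone and C4 and C7 of the alkene: at them C3-C7 and O6-C4 form, and C3-N2 and C7-C4 each drop to a single bond. Signs aside, the labelled atoms bear 0.23 e less charge at the transition state than at the reactant end of the path. Of every 100 of the 7,221 steps computed alike whose labelled atoms bear over 0.10 e less charge, signs aside, at the transition state, acetonitrile in the conductor-like model lowers the barrier in 31, leaves it about the same in 37 and raises it in 32: this step is one of the 32 with the higher barrier; in SMD acetonitrile leaves this step's barrier about the same.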